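Which bonds have to be made and broken in `C[C@@H:1]1[CH:6]=[C:8](c2ccc(F)cc2)[CH2:9][N:7]=[N:2]1>>C/[CH:1]=[CH:6]/[C:8](c1ccc(F)cc1)=[CH2:9].[N:7]#[N:2]`? The step drawn here, read from left to right, is a retro-Diels-Alder loss of dinitrogen from a 3,6-dihydropyridazine to a diene. You break two bonds, C1-N2 and C9-N7, and both lie in the six-membered ring of the reactant. Is any new pair of atoms joined? No: every other change sits on a bond that is already drawn. Where do the two broken bonds start? N7 and N2 are the doubly bonded pair in the ring, with C1 on N2 and C9 on N7, and the carbons C1, C6, C8 and C9 complete the ring. Now take the right-hand side. C1-C6 rises to a double bond, drawn E. C8-C9 rises to a double bond. C6-C8 drops to a single bond. N7-N2 rises to a triple bond, and that pair departs as dinitrogen. And what do you find on the carbons? C1 carries a methyl group and one hydrogen, and it is the stereocentre of the reactant. C9 is a methylene end with two hydrogens. C8 carries the para-fluorophenyl group, and C6 carries one hydrogen. A barrier is counted from the reactant at its lowest located minimum; a solvent model enters by single points alone, on the geometries optimised in the gas phase; the level is B3LYP-D3(BJ)/def2-SVP throughout, and the kind of energy is electronic. In the gas phase this step's barrier is 9.1 kcal/mol; in a conductor-like polarizable continuum model of toluene it is 10.1 kcal/mol: the change of medium shifts the barrier by +1.0 kcal/mol. Taking the 345 counted steps of the class together, a median shift of +1.0 kcal/mol is found, and a span of +0.5 kcal/mol to +1.2 kcal/mol for eight of ten; this step, itself counted, lies within that span. Should a further step of the class come up, the estimate of the barrier in the conductor-like model of toluene is the value in the gas phase plus 1.0 kcal/mol; the margin on that is 0.5 kcal/mol, the farthest that the span runs from its median; what the margin covers is the shift's spread among the counted steps, not a model's error. For the step at hand, 9.1 kcal/mol plus 1.0 kcal/mol gives 10.1 kcal/mol, the very value computed in the conductor-like model of toluene, to the tenth; the barrier in the gas phase, left as it is, lies 1.0 kcal/mol from the value computed in the conductor-like model of toluene.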